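`Cc1ccc([C:6](=[O:5])[CH2:4][SiH:9](C)C)cc1>>Cc1ccc([C:6]([O:5][SiH:9](C)C)=[CH2:4])cc1` is the methyl member and `C[SiH:9](C)[CH2:4][C:6](c1ccccc1)=[O:5]>>C[SiH:9](C)[O:5][C:6](c1ccccc1)=[CH2:4]` is the hydrogen member. As drawn, from left to right, either reaction is a 1,3-shift of a silyl group from carbon to oxygen.

Both reactions share the same core: a benzene ring carries a ketone carbon, C6, double-bonded to O5, and C6 also holds a methylene carbon, C4, which is joined to the silicon of a dimethylsilyl group, Si9. Si9 bears two methyl groups and one hydrogen, and all three stay on it from start to end. In each member the Si9-O5 bond forms and the Si9-C4 bond breaks. C4-C6 rises to a double bond and C6-O5 drops to a single bond. The one group that differs sits on the benzene ring. In the methyl member a methyl group stands on the ring carbon opposite the one that bears C6; in the hydrogen member that position carries a hydrogen. This position is neither a reacting atom nor next to one: it lies further off, across the ring from C6. Each product is a silyl enol ether: O5 carries the dimethylsilyl group, C6 keeps its ring, and C4 is a terminal methylene end. The methyl member gives the para-tolyl compound, the hydrogen member the phenyl compound.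

Both members' barriers are counted from the reactant at its lowest located minimum; which barrier is the lower is said only for gaps over 1.0 kcal/mol; all barriers here are electronic energies from one level, B3LYP-D3(BJ)/def2-SVP; one set of geometries, from the gas phase, serves both media. In the gas phase, the methyl member has a barrier of 32.8 kcal/mol and the hydrogen member one of 31.9 kcal/mol: the two lie 0.9 kcal/mol apart, too close to call. For the methyl member the barrier in a conductor-like polarizable continuum model of acetonitrile is 34.4 kcal/mol, for the hydrogen member it is 33.0 kcal/mol; between the two lies a gap of 1.4 kcal/mol, the hydrogen member being the lower. The barriers move by +1.6 kcal/mol for the methyl member and by +1.1 kcal/mol for the hydrogen member between the gas phase and the conductor-like model of acetonitrile; the gap, the hydrogen member's barrier less the methyl member's, goes from -0.9 kcal/mol to -1.4 kcal/mol: a move of 0.5 kcal/mol. Across 196 counted pairs of 185 reactions in this class, by size, the median move is 0.8 kcal/mol for a barrier and 0.5 kcal/mol for a gap, and eight gaps of ten move by 0.9 kcal/mol or less; of the 127 pairs whose gap is called in the gas phase, the order is kept in the conductor-like model of acetonitrile by 114, turned round by none and too close to call for 13; this pair is among those counted. Where a further pair of the class comes in, take the gap in the gas phase as the estimate of the gap in the conductor-like model of acetonitrile, usually to within 0.9 kcal/mol; the barriers themselves move somewhat further: 0.8 kcal/mol in the median against 0.5 kcal/mol, less than twice as far; the 0.9 kcal/mol comes from the spread of the gaps' moves and holds nothing of the error of the continuum model. This pair's own move of the gap, 0.5 kcal/mol, lies within the 0.9 kcal/mol of eight in ten; too close to call in the gas phase, the pair's order is called in the conductor-like model of acetonitrile: the hydrogen member has the lower barrier.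

How often such an estimate holds was counted on some computed cases of the class; for further cases it may hold less often.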